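`[N-:9]=[N+:4]=[O:1].CC(C)O[CH:2]=[CH2:7]>>CC(C)O[C@@H:2]1[O:1][N:4]=[N:9][CH2:7]1`

`[N-:9]=[N+:4]=[O:1].C1CC1[CH:2]=[CH2:7]>>C1CC1[C@@H:2]1[O:1][N:4]=[N:9][CH2:7]1`

Taken from left to right as drawn, the one reaction is a 1,3-dipolar cycloaddition of nitrous oxide to an alkene and so is the other.

The isopropoxy member and the cyclopropyl member begin with the same nitrous oxide, a chain of N9, N4 and O1, and each brings a terminal alkene whose double bond is C2-C7. On the left-hand side of the isopropoxy member, that alkene is isopropyl vinyl ether; on the left-hand side of the cyclopropyl member, it is vinylcyclopropane. The right-hand side of each is a single molecule with a five-membered ring of C2, O1, N4, N9 and C7. That molecule has two new bonds absent from the left-hand side: O1-C2 and N9-C7. C2-C7 and O1-N4 each drop to a single bond. The one group that changes is the substituent on C2: isopropoxy, bonded through its oxygen, in the isopropoxy member; cyclopropyl, bonded through a ring carbon, in the cyclopropyl member. On both sides it stands directly on C2, an atom whose bonds change.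

The structures of reactants and products were optimised once, at B3LYP-D3(BJ)/def2-SVP, and their harmonic frequencies come from that level too; the four reaction energies are computed at B3LYP-D3(BJ)/def2-SVP for the gas phase; for both members the reaction energy is taken between the separate, relaxed molecules of the two sides, right-hand side less left-hand side; lower means more negative or less positive, and a lower member is named only where the two differ by more than 1.0 kcal/mol; free energy is meant at 298.15 K, with each molecule as an ideal gas at 1 atm; a product that is one molecule has less free motion than the two reactants had, and only the free energy counts that loss of entropy.

In electronic energy the reaction energy of the isopropoxy member is -10.9 kcal/mol and that of the cyclopropyl member -8.5 kcal/mol; the difference comes to 2.4 kcal/mol, and the lower value belongs to the isopropoxy member.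

The isopropoxy member has a reaction energy of 2.7 kcal/mol in free energy, the cyclopropyl member one of 6.0 kcal/mol, so that the isopropoxy member lies 3.3 kcal/mol lower.

On paper, the cyclopropyl member's reaction forwards and the isopropoxy member's backwards add up to an exchange, whose energy is the cyclopropyl member's reaction energy less the isopropoxy member's.

From electronic energy to free energy, +13.6 kcal/mol is the shift of the isopropoxy member's reaction energy and +14.5 kcal/mol that of the cyclopropyl member's; the difference reads +2.4 kcal/mol in electronic energy and +3.3 kcal/mol in free energy and so changes by 0.9 kcal/mol.

In this class, where 104 pairs of 119 reactions are counted, by size, reaction energies shift by 14.4 kcal/mol in the median and differences change by 0.5 kcal/mol; eight in ten differences change by no more than 1.0 kcal/mol; ranking is possible in electronic energy for 76 pairs: in free energy the ranking comes out the same in 69, opposite in none, too close to call in 7; this pair is part of that count.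

In the case of one more pair from this class, the difference in electronic energy serves as the estimate in free energy, to within 1.0 kcal/mol eight times out of ten; in 69 of the 76 ranked pairs the lower member stays the same; for a single reaction energy the median shift is 14.4 kcal/mol, two times the difference's 0.5 kcal/mol or more; the 1.0 kcal/mol reflects how the differences scatter, not how accurate the harmonic treatment is.

This pair's own difference changes by 0.9 kcal/mol between the two settings, within the rule's 1.0 kcal/mol; and the isopropoxy member keeps the lower reaction energy from electronic energy to free energy.

How often such an estimate holds was counted on some computed cases of the class; for further cases it may hold less often.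

On the same geometries ωB97M-V/def2-TZVP gives electronic reaction energies of -15.7 kcal/mol for the isopropoxy member and -12.9 kcal/mol for the cyclopropyl member. In free energy that makes -2.1 kcal/mol for the isopropoxy member, so the sign there depends on the level.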